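Which bonds have to be made and broken, label by label, in `C=[C:5]1[CH:9]=[C:7](O)O[CH2:8]1>>C=[C:5]=[CH:9][C@@:7]1(O)O[CH2:8]1`?

The class of this step gathers steps that start from one molecule, drawn from two public data sets and recomputed at one level, in each of which, as here, a carbon-carbon bond forms, a carbon-carbon bond breaks, a carbon-carbon single bond becomes a double bond and a carbon-carbon double bond becomes a single bond. The class takes in which changing bonds share an atom and leaves out all else in a structure; in size the members go up to 10 non-hydrogen atoms.

Read the labels and you have your answer: C8-C7 has to be made and C8-C5 has to be broken. What are you starting from? The reactant is a five-membered ring built from C5, C9, C7, C8 and one oxygen. C5 carries a methylene group outside the ring, joined to it by a double bond, and its ring neighbours are C8 and C9. C9 bears one hydrogen and has a double bond to C7. C7 carries a hydroxy group and the ring oxygen. C8 is a methylene carbon, bound to that oxygen and to C5.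

What else changes? In the same step, C5-C9 rises to a double bond and C7-C9 drops to a single bond. At the saddle point, the reacting atoms C5, C9, C7 and C8 form a ring of four atoms.

And what is new in the product? You now have a three-membered ring of C7, C8 and the oxygen, and an allene unit that runs from the end methylene through C5 to C9. C7 bears the hydroxy group, the ring oxygen, C8 and C9, and it is drawn as a stereocentre. C5 bears two double bonds.

Both barriers count from the minimum at the reactant end of the path, at B3LYP-D3(BJ)/def2-SVP, with geometries and harmonic frequencies of that level, as an ideal gas at 298.15 K and 1 atm; in this class one molecule passes through the saddle point. A Gibbs free energy of activation adds to the electronic barrier the changes in zero-point energy, thermal enthalpy and, times minus the temperature, entropy. This step's barrier goes from 90.4 kcal/mol in electronic energy to 86.4 kcal/mol in free energy: by -4.0 kcal/mol. One molecule keeps its translation and nearly all its rotation: the entropy term alone comes to -0.6 kcal/mol. 812 steps of the class are counted: their median correction is -2.1 kcal/mol, and four of five run from -3.8 kcal/mol to -0.1 kcal/mol; this step's correction lies under that range. To estimate a further step of this class, take 2.1 kcal/mol off its electronic barrier and expect to be within 2.0 kcal/mol, as for at least four in five counted steps. Tried on this step: 90.4 kcal/mol with 2.1 kcal/mol taken off comes to 88.3 kcal/mol; the calculation gives 86.4 kcal/mol: 1.9 kcal/mol off, inside the margin; the margin is the greater distance from the median to an end of the range, so a step past the end nearer the median may still fall inside it.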